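`O=[c:8]1[o:4][n:7][c:3](-[c:5]2c(F)c(F)c(F)c(F)c2F)[o:6]1`

The question is which bonds are new and which are gone in the step below, and where that step stands within its class. A pentafluorophenyl group sits on C3 through its ring carbon C5, and a carbonyl oxygen sits on C8, in the reaction as drawn: `O=[c:8]1[o:4][n:7][c:3](-[c:5]2c(F)c(F)c(F)c(F)c2F)[o:6]1>>O=[C:8]=[O:4].Fc1c(F)c(F)[c:5]([N:7]=[C:3]=[O:6])c(F)c1F`. As drawn, from left to right, this step is a loss of carbon dioxide from a dioxazolone to an isocyanate (the Lossen type). The reactant `O=[c:8]1[o:4][n:7][c:3](-[c:5]2c(F)c(F)c(F)c(F)c2F)[o:6]1` has a five-membered ring of C8, O4, N7, C3 and O6. In that ring C8 lies between O4 and O6, C3 lies between O6 and N7, and O4 is bonded directly to N7, the ring's one nitrogen. N7 has its two ring neighbours alone and carries no substituent. Each of the five other carbons of the benzene ring carries a fluorine atom, two of them on the carbons flanking C5. Two molecules stand on the product side. One is carbon dioxide, `O=[C:8]=[O:4]`, with C8 as its central carbon and with O4 and the former carbonyl oxygen as its two oxygens. The other is pentafluorophenyl isocyanate, `[O:6]=[C:3]=[N:7][c:5]1c(F)c(F)c(F)c(F)c1F`, in which N7, C3 and O6 form a chain on the benzene ring. C5-C3 breaks, and C5 passes from C3 to N7, where C5-N7 forms as the one new bond. N7-O4 breaks and C8-O6 breaks inside the ring, which opens it at two places and parts C8 and O4 from N7, C3 and O6. C3-O6 rises to a double bond in the isocyanate, and O4-C8 rises to a double bond in carbon dioxide. Reaction energies are differences between the separate, relaxed molecules of the two sides; electronic energies in the gas phase are used throughout; one set of geometries, optimised at B3LYP-D3(BJ)/def2-SVP, serves both levels. The reaction energy of this step is -45.7 kcal/mol at B3LYP-D3(BJ)/def2-SVP, -42.6 kcal/mol at ωB97M-V/def2-TZVP; that is a shift of +3.1 kcal/mol. Within the class, over 256 counted steps, the median shift is +3.1 kcal/mol and eight of ten fall between +2.8 kcal/mol and +3.5 kcal/mol; this step is among those counted and lies inside that span. As to a further step of the class, its reaction energy at B3LYP-D3(BJ)/def2-SVP plus 3.1 kcal/mol stands for the one at ωB97M-V/def2-TZVP; the margin is 0.4 kcal/mol, that span's farthest reach from its median; that margin is on the change of level alone. On this step -45.7 kcal/mol plus 3.1 kcal/mol gives -42.6 kcal/mol, which is the value computed at ωB97M-V/def2-TZVP to the tenth.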